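Question: for the step `O=C1CC[N+:3](=[CH2:2])[N-:1]1.COB(OC)[CH:6]=[CH2:8]>>COB(OC)[C@H:6]1[CH2:2][N:3]2CCC(=O)[N:1]2[CH2:8]1`, how far does the barrier differ from level to level on one set of structures?

Two bonds form, C2-C6 and N1-C8. C2 is the methylene carbon on the cationic nitrogen N3, and C6 is the alkene carbon that carries the dimethoxyboryl group. N1 is the anionic nitrogen next to the carbonyl group, and C8 is the terminal methylene carbon of the alkene. C2-N3 drops to a single bond, and C6-C8 drops to a single bond. The step drawn here, read from left to right, is a 1,3-dipolar cycloaddition of an azomethine imine to an alkene.

The saddle point of this step has the exo shape. It was optimised at B3LYP-D3(BJ)/def2-SVP, along with the minima on both sides, and every other level is a single point on those structures. Three questions are open. What does going to each other level do to the barrier? How high is the barrier at each of them? What does the reaction energy come to?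

Barriers are counted from the separated molecules; unless something else is named they are given in electronic energy, in the gas phase, at B3LYP-D3(BJ)/def2-SVP.

Take the shifts one level at a time, beginning with the two single points in the other basis set. To start, with B3LYP-D3(BJ)/def2-SVP as the reference, B3LYP/6-31G(d)//B3LYP-D3(BJ)/def2-SVP gives a barrier, counted from the separated molecules, that is 9.6 kcal/mol higher, in electronic energy in the gas phase (this shift includes the effect of dropping the dispersion correction). Next in turn, with B3LYP-D3(BJ)/def2-SVP as the reference, M06-2X/6-31G(d)//B3LYP-D3(BJ)/def2-SVP moves the barrier, counted from the separated molecules, by no more than 0.9 kcal/mol, which counts as about the same, in electronic energy in the gas phase. The remaining two single points share the basis set of the geometry's own level. Here, with B3LYP-D3(BJ)/def2-SVP as the reference, ωB97X-D/def2-SVP//B3LYP-D3(BJ)/def2-SVP gives a barrier, counted from the separated molecules, that is 1.6 kcal/mol higher, in electronic energy in the gas phase. For the final one, with B3LYP-D3(BJ)/def2-SVP as the reference, PBE0-D3(BJ)/def2-SVP//B3LYP-D3(BJ)/def2-SVP gives a barrier, counted from the separated molecules, that is 1.8 kcal/mol lower, in electronic energy in the gas phase.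

Now the barriers themselves, in the same sequence. The optimised structures start the series with a barrier of 2.2 kcal/mol in electronic energy above the separated molecules at B3LYP-D3(BJ)/def2-SVP in the gas phase. The first single point comes to a barrier of 11.8 kcal/mol in electronic energy above the separated molecules at B3LYP/6-31G(d)//B3LYP-D3(BJ)/def2-SVP in the gas phase. The second stands at a barrier of 3.1 kcal/mol in electronic energy above the separated molecules at M06-2X/6-31G(d)//B3LYP-D3(BJ)/def2-SVP in the gas phase. The third yields a barrier of 3.8 kcal/mol in electronic energy above the separated molecules at ωB97X-D/def2-SVP//B3LYP-D3(BJ)/def2-SVP in the gas phase. The fourth yields a barrier of 0.4 kcal/mol in electronic energy above the separated molecules at PBE0-D3(BJ)/def2-SVP//B3LYP-D3(BJ)/def2-SVP in the gas phase, and beside it stands a barrier of 10.8 kcal/mol in electronic energy above the complex of the two partners at PBE0-D3(BJ)/def2-SVP//B3LYP-D3(BJ)/def2-SVP in the gas phase. One caution: in a basis of this size each partner borrows the other's basis functions once the two are close, which lowers the complex and the transition state by a few kcal/mol against the separated molecules (basis-set superposition).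

The whole step leads to the product `COB(OC)[C@H]1CN2CCC(=O)N2C1`, and the same sequence of levels applies. The optimised minima give a reaction energy in electronic energy between the separate, relaxed molecules of the two sides at B3LYP-D3(BJ)/def2-SVP in the gas phase that comes to -41.3 kcal/mol. The first single point gives a reaction energy in electronic energy between the separate, relaxed molecules of the two sides at B3LYP/6-31G(d)//B3LYP-D3(BJ)/def2-SVP in the gas phase that comes to -33.2 kcal/mol. The second gives a reaction energy in electronic energy between the separate, relaxed molecules of the two sides at M06-2X/6-31G(d)//B3LYP-D3(BJ)/def2-SVP in the gas phase that comes to -47.3 kcal/mol. The third gives a reaction energy in electronic energy between the separate, relaxed molecules of the two sides at ωB97X-D/def2-SVP//B3LYP-D3(BJ)/def2-SVP in the gas phase that comes to -50.7 kcal/mol. The fourth gives a reaction energy in electronic energy between the separate, relaxed molecules of the two sides at PBE0-D3(BJ)/def2-SVP//B3LYP-D3(BJ)/def2-SVP in the gas phase that comes to -50.9 kcal/mol. Outside that comparison, ωB97M-V/def2-TZVP, which benchmarks usually find more accurate, gives this step a barrier of 6.5 kcal/mol above the separated molecules and a reaction energy of -43.8 kcal/mol on the same geometries.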